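`Br[c:4]1o[cH:5][cH:3][cH:6]1.O=C[C:1](Cl)=[CH2:8]`

Look at the ring of six reacting atoms at the saddle point of this step: C1, C4, C6, C3, C5 and C8, in the reaction `Br[c:4]1o[cH:5][cH:3][cH:6]1.O=C[C:1](Cl)=[CH2:8]>>O=C[C@:1]1(Cl)[C@:4]2(Br)O[C@@H:5]([CH:3]=[CH:6]2)[CH2:8]1`. What do you see on the left of the arrow? There is `Br[c:4]1[cH:6][cH:3][cH:5]o1`, a five-membered ring with one oxygen. C4 carries the bromine, C5 carries a hydrogen, and both are joined to that oxygen. Beside it stands `[CH2:8]=[C:1](Cl)C=O`, where C1 carries the chlorine and the aldehyde group, and C8 is a methylene end.

Which bonds must change? C4-C1 is a new bond, and C5-C8 is a new bond, so two bonds form between the molecules. C1-C8 drops to a single bond, C4-C6 drops to a single bond, C3-C5 drops to a single bond, and C6-C3 rises to a double bond. In the product, `O=C[C@@:1]1(Cl)[CH2:8][C@@H:5]2[CH:3]=[CH:6][C@@:4]1(Br)O2`, the oxygen still joins C4 and C5. The step drawn here, read from left to right, is a Diels-Alder reaction. The saddle point of this step is exo, with the aldehyde's carbonyl group s-cis to the reacting C1-C8 double bond.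

The saddle point and the minima on both sides were optimised at B3LYP-D3(BJ)/def2-SVP, and each further level in this case is a single point on those geometries. So what are your questions? How high is the barrier at the geometry's own level, and what is the reaction energy? What do three further levels give for this same saddle point?

The level is B3LYP-D3(BJ)/def2-SVP in the gas phase and the energies are given in electronic energy, unless something else is named; a barrier is counted from the separated molecules. For the barrier, the calculation gives an 11.2 kcal/mol barrier in electronic energy above the separated molecules at B3LYP-D3(BJ)/def2-SVP in the gas phase. For the whole step, from left to right, you get a reaction energy of -11.4 kcal/mol in electronic energy between the separate, relaxed molecules of the two sides at B3LYP-D3(BJ)/def2-SVP in the gas phase.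

Now keep the geometries and change the level. Next comes B3LYP/6-31G(d). How high is the barrier there? On those geometries you find a 20.6 kcal/mol barrier in electronic energy above the separated molecules at B3LYP/6-31G(d)//B3LYP-D3(BJ)/def2-SVP in the gas phase. For the two sides of the step, you read a reaction energy of -2.7 kcal/mol in electronic energy between the separate, relaxed molecules of the two sides at B3LYP/6-31G(d)//B3LYP-D3(BJ)/def2-SVP in the gas phase. And the shift against the geometry's own level? In electronic energy in the gas phase, the change from B3LYP-D3(BJ)/def2-SVP to B3LYP/6-31G(d)//B3LYP-D3(BJ)/def2-SVP raises the barrier, counted from the separated molecules, by 9.4 kcal/mol.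

Now take another functional on the same basis set, M06-2X/6-31G(d). What is the barrier now? On the same geometries you find a 15.0 kcal/mol barrier in electronic energy above the separated molecules at M06-2X/6-31G(d)//B3LYP-D3(BJ)/def2-SVP in the gas phase. The two sides of the step are separated by a reaction energy of -17.0 kcal/mol in electronic energy between the separate, relaxed molecules of the two sides at M06-2X/6-31G(d)//B3LYP-D3(BJ)/def2-SVP in the gas phase. What is the shift? In electronic energy in the gas phase, the change from B3LYP-D3(BJ)/def2-SVP to M06-2X/6-31G(d)//B3LYP-D3(BJ)/def2-SVP raises the barrier, counted from the separated molecules, by 3.8 kcal/mol.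

One level remains, with that functional and another basis set. What do you find for the barrier? On those geometries you get a 17.5 kcal/mol barrier in electronic energy above the separated molecules at M06-2X/def2-TZVP//B3LYP-D3(BJ)/def2-SVP in the gas phase. The step as a whole comes out with a reaction energy of -11.6 kcal/mol in electronic energy between the separate, relaxed molecules of the two sides at M06-2X/def2-TZVP//B3LYP-D3(BJ)/def2-SVP in the gas phase. And the last shift? In electronic energy in the gas phase, the change from B3LYP-D3(BJ)/def2-SVP to M06-2X/def2-TZVP//B3LYP-D3(BJ)/def2-SVP raises the barrier, counted from the separated molecules, by 6.3 kcal/mol.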